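`Fc1ccccc1[C@@H:5]([CH:7]=[CH2:6])[O:1][C:3]#[N:2]`

For the bonds to make and break, N2-C6 and O1-C5, start from the drawing: `Fc1ccccc1[C@@H:5]([CH:7]=[CH2:6])[O:1][C:3]#[N:2]>>Fc1ccccc1/[CH:5]=[CH:7]\[CH2:6][N:2]=[C:3]=[O:1]`. The step drawn here, read from left to right, is a [3,3]-sigmatropic rearrangement of an allylic cyanate or thiocyanate to an isocyanate or isothiocyanate.

The reactant is a secondary allylic cyanate. C5 is its stereocentre, and it carries four groups: a hydrogen, a fluorophenyl ring with the fluorine ortho to C5, the vinyl group made up of C7 and C6, and the oxygen O1. That oxygen links C5 to the cyanate carbon C3, and C3 is triply bonded to the terminal nitrogen N2. C7 bears one hydrogen, and C6 is a plain methylene end with two hydrogens. The fluorophenyl ring has six carbons, and none of its bonds is among those that change.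

The reacting atoms are O1, C3, N2, C6, C7 and C5, and at the saddle point they form a ring of six atoms. N2-C6 forms and O1-C5 breaks. Four further bonds change their order. C3-O1 rises to a double bond, and N2-C3 drops to a double bond. C5-C7 rises to a double bond, and C7-C6 drops to a single bond.

What is new in the product is the isocyanate group, which hangs from the methylene carbon C6 through N2. C5 now bears the ring and one hydrogen, and it has given up its stereocentre for an alkene carbon. The ring and C6 stand cis across C5-C7 as drawn.

Barriers from the reactant at its lowest located minimum, in electronic energy, in the gas phase, on geometries optimised at B3LYP-D3(BJ)/def2-SVP. 21.2 kcal/mol at M06-2X/def2-TZVP, 19.4 kcal/mol at ωB97M-V/def2-TZVP: this step's barrier moves by -1.8 kcal/mol between the two. Eight of ten of the 165 steps of its class computed alike show a move between -2.8 kcal/mol and -1.1 kcal/mol, with a median of -2.2 kcal/mol: this step lies inside that span. In eight of ten or more of these steps the class's median, added to the barrier at M06-2X/def2-TZVP, gave the barrier at ωB97M-V/def2-TZVP to within 1.1 kcal/mol: on a next step of the class computed alike allow for that much. Held against this step: the sum, 19.0 kcal/mol, lies 0.4 kcal/mol from the barrier at ωB97M-V/def2-TZVP, 19.4 kcal/mol: inside the allowance.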